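The step is drawn as `CS[C:7](=[S:8])[O:1][CH2:4][C@@H:5](C)C=O>>CS[C:7]([SH:8])=[O:1].C[C:5](C=O)=[CH2:4]`. In the reactant `CS[C:7](=[S:8])[O:1][CH2:4][C@@H:5](C)C=O`, the thiocarbonyl carbon C7 bears a methylthio group, the double-bonded sulfur S8 and the oxygen O1. O1 links C7 to the methylene carbon C4, and the neighbouring C5 bears a methyl group, an aldehyde group and the hydrogen H5. As drawn, from left to right, this step is a Chugaev elimination. The bond H5-S8 forms, and H5-C5 and C4-O1 break. C5-C4 and O1-C7 each rise to a double bond, and C7-S8 drops to a single bond. At the transition state the reacting atoms form a ring of six atoms, and the aldehyde carbonyl group is s-cis to the forming C5-C4 double bond.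

From these structures, the forecaster reasoned that the aldehyde group on C5 would make H5 appreciably acidic. It reasoned that this group would also conjugate with the nascent double bond and lower the transition state. The forecaster judged the s-cis path to sit slightly above its s-trans partner. The barrier should still lie well below that of an unactivated case. For the reaction energy, the forecaster judged the bond changes to be roughly balanced. The gain in carbonyl strength and conjugation should tip the balance mildly downhill.

Before any barrier is quoted, its terms need fixing: unless something else is named, an energy here is an electronic energy at ωB97M-V/def2-TZVP on geometries from B3LYP-D3(BJ)/def2-SVP in the gas phase, and a barrier is counted from the reactant at its lowest located minimum. For this saddle point the calculation returns a barrier of 41.0 kcal/mol in electronic energy above the reactant at its lowest located minimum at ωB97M-V/def2-TZVP//B3LYP-D3(BJ)/def2-SVP in the gas phase. The blind forecast of 33.0 kcal/mol for the barrier in electronic energy above the reactant at its lowest located minimum at ωB97M-V/def2-TZVP//B3LYP-D3(BJ)/def2-SVP in the gas phase lies 8.0 kcal/mol under the calculated value.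

A barrier may also be counted from where the path itself begins, and that count gives a barrier of 41.0 kcal/mol in electronic energy above the minimum at the reactant end of the path at ωB97M-V/def2-TZVP//B3LYP-D3(BJ)/def2-SVP in the gas phase.

The choice of level is a separate matter, and the comparison runs over fixed structures: on the geometries optimised at B3LYP-D3(BJ)/def2-SVP, the saddle point's and those of the minima on both sides, the barrier in electronic energy above the reactant at its lowest located minimum in the gas phase comes to 34.9 kcal/mol at B3LYP-D3(BJ)/def2-SVP, 37.0 kcal/mol at B3LYP/6-31G(d), 36.5 kcal/mol at B3LYP-D3(BJ)/6-31G(d), 44.8 kcal/mol at M06-2X/6-31G(d) and 41.0 kcal/mol at ωB97M-V/def2-TZVP. Set against the geometry's own level, in electronic energy in the gas phase, the change from B3LYP-D3(BJ)/def2-SVP to B3LYP/6-31G(d)//B3LYP-D3(BJ)/def2-SVP raises the barrier, counted from the reactant at its lowest located minimum, by 2.1 kcal/mol. Next in the series, in electronic energy in the gas phase, the change from B3LYP-D3(BJ)/def2-SVP to B3LYP-D3(BJ)/6-31G(d)//B3LYP-D3(BJ)/def2-SVP raises the barrier, counted from the reactant at its lowest located minimum, by 1.6 kcal/mol. In the same comparison, in electronic energy in the gas phase, the change from B3LYP-D3(BJ)/def2-SVP to M06-2X/6-31G(d)//B3LYP-D3(BJ)/def2-SVP raises the barrier, counted from the reactant at its lowest located minimum, by 9.9 kcal/mol.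

Continuum solvent models come at the end of this survey. For the polar case, going from the gas phase to a conductor-like polarizable continuum model of acetonitrile at B3LYP-D3(BJ)/def2-SVP, in electronic energy, moves the barrier, counted from the reactant at its lowest located minimum, by 0.1 kcal/mol, which counts as about the same. With the second model, going from the gas phase to the SMD (solvation model based on density) continuum model of acetonitrile at B3LYP-D3(BJ)/def2-SVP, in electronic energy, moves the barrier, counted from the reactant at its lowest located minimum, by 0.2 kcal/mol, which counts as about the same. For the other solvent, going from the gas phase to a conductor-like polarizable continuum model of toluene at B3LYP-D3(BJ)/def2-SVP, in electronic energy, moves the barrier, counted from the reactant at its lowest located minimum, by 0.0 kcal/mol, which counts as about the same. Its second model completes the set: going from the gas phase to the SMD (solvation model based on density) continuum model of toluene at B3LYP-D3(BJ)/def2-SVP, in electronic energy, moves the barrier, counted from the reactant at its lowest located minimum, by 0.2 kcal/mol, which counts as about the same.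

The discussion now reaches the products. The step has a reaction energy of 4.3 kcal/mol in electronic energy between the minima at the two ends of the path at ωB97M-V/def2-TZVP//B3LYP-D3(BJ)/def2-SVP in the gas phase. The path also carries a reaction energy of 2.5 kcal/mol in electronic energy between the minima at the two ends of the path at B3LYP-D3(BJ)/def2-SVP in the gas phase. The step finally reaches a reaction energy of 7.0 kcal/mol in electronic energy between the separate, relaxed molecules of the two sides at ωB97M-V/def2-TZVP//B3LYP-D3(BJ)/def2-SVP in the gas phase. The blind forecast of -3.0 kcal/mol for the reaction energy in electronic energy between the separate, relaxed molecules of the two sides at ωB97M-V/def2-TZVP//B3LYP-D3(BJ)/def2-SVP in the gas phase lies 10.0 kcal/mol under the calculated value.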